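Start with what the drawing shows. The furan `N#C[c:8]1[cH:3][cH:9]o[cH:4]1` is a ring of five atoms with a cyano group on C8. C8 sits between C3 and C4, and C4 and C9 are the two carbons next to the ring oxygen. The partner `[CH2:1]=[CH:5][N+](=O)[O-]` has a nitro group on C5 and a plain methylene end at C1. In the product `N#C[C:8]1=[CH:3][C@H:9]2[CH2:1][C@@H:5]([N+](=O)[O-])[C@@H:4]1O2` C9-C1 forms and C4-C5 forms. C3-C8 rises to a double bond, and C1-C5 drops to a single bond. The nitro carbon C5 is thus joined to C4, the ring carbon next to the one that bears the cyano group. The reacting atoms make a ring of six at the saddle point, and the approach is endo.

The forecaster reasoned that a furan should be a reluctant diene, since it would have to give up the stabilisation of its ring. It thought that the nitro alkene should bring the barrier down, and that the cyano group would take back part of that help. The forecaster judged that placing the two groups near each other should make this pairing the harder one. It expected the two new carbon-carbon bonds to outweigh the cost to the ring.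

A note on conventions comes next: what follows is electronic energy at ωB97M-V/def2-TZVP on geometries from B3LYP-D3(BJ)/def2-SVP in the gas phase wherever nothing else is named, with each barrier counted from the separated molecules. For this saddle point the calculation finds an 18.5 kcal/mol barrier in electronic energy above the separated molecules at ωB97M-V/def2-TZVP//B3LYP-D3(BJ)/def2-SVP in the gas phase. On the height of the climb, the blind forecast of 17.0 kcal/mol for the barrier in electronic energy above the separated molecules at ωB97M-V/def2-TZVP//B3LYP-D3(BJ)/def2-SVP in the gas phase lies 1.5 kcal/mol under the calculated value and counts as a hit. The blind forecast of -13.0 kcal/mol for the reaction energy in electronic energy between the separate, relaxed molecules of the two sides at ωB97M-V/def2-TZVP//B3LYP-D3(BJ)/def2-SVP in the gas phase lies 2.0 kcal/mol over the calculated value and counts as a hit.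

From where else can the count begin? With another starting point the same saddle point stands as a 21.9 kcal/mol barrier in electronic energy above the complex of the two partners at ωB97M-V/def2-TZVP//B3LYP-D3(BJ)/def2-SVP in the gas phase.

The last question is what other levels make of the same geometries. Side by side, on the geometries optimised at B3LYP-D3(BJ)/def2-SVP, the saddle point's and those of the minima on both sides, the barrier in electronic energy above the separated molecules in the gas phase comes to 14.2 kcal/mol at B3LYP-D3(BJ)/def2-SVP, 14.2 kcal/mol at M06-2X/6-31G(d), 10.5 kcal/mol at PBE0-D3(BJ)/def2-SVP, 20.7 kcal/mol at ωB97X-D/def2-TZVP and 18.5 kcal/mol at ωB97M-V/def2-TZVP.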